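As drawn, a carbonyl group stands next to the anionic nitrogen of the first molecule, and an acetoxy group sits on one alkene carbon of the second: `O=C1CC[N+:9](=[CH2:7])[N-:5]1.CC(=O)O[CH:4]=[CH2:1]>>CC(=O)O[C@@H:4]1[N:5]2C(=O)CC[N:9]2[CH2:7][CH2:1]1`.

As drawn, from left to right, this step is a 1,3-dipolar cycloaddition of an azomethine imine to an alkene.

In `[CH2:7]=[N+:9]1CCC(=O)[N-:5]1`, a five-membered ring holds N5, N9, two ring methylene carbons and the carbonyl carbon. N9 carries the positive formal charge and a double bond to the exocyclic methylene carbon C7. N5 carries the negative formal charge and is bonded to N9 and the carbonyl carbon. In `[CH2:1]=[CH:4]OC(C)=O`, C4 carries a hydrogen and the acetoxy group, attached through its oxygen, while C1 is the terminal methylene carbon of the alkene. The new bond C7-C1 forms between the two methylene ends, and the new bond N5-C4 joins the anionic nitrogen to the carbon with the acetoxy group. C7-N9 drops to a single bond, and C1-C4 drops to a single bond. In `CC(=O)O[C@H:4]1[CH2:1][CH2:7][N:9]2CCC(=O)[N:5]12`, both formal charges are gone, and a new five-membered ring of C4, N5, N9, C7 and C1 shares both nitrogens with the original ring. C4 is a stereocentre bearing the acetoxy group, a hydrogen, N5 and C1.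

Each barrier stands above the separated molecules; all barriers rest on electronic energies from B3LYP-D3(BJ)/def2-SVP; every structure stays as optimised in the gas phase; a solvent model changes the energy alone. This step's barrier is 3.9 kcal/mol in the gas phase and 9.2 kcal/mol in a conductor-like polarizable continuum model of acetonitrile, a shift of +5.3 kcal/mol with the change of medium. In the class as counted, 221 steps, eight of ten shifts lie from +1.4 kcal/mol to +5.1 kcal/mol, around a median of +3.0 kcal/mol; this step, itself counted, lies above that span. Should a further step of the class come up, the barrier in the gas phase plus 3.0 kcal/mol serves as the estimate of the one in the conductor-like model of acetonitrile, in most cases within 2.1 kcal/mol (so far does the span reach from its median); that margin is on the change of medium alone; with 2.1 kcal/mol of margin on 3.0 kcal/mol, eight cases of ten share the sign of the shift, while its size runs from +1.4 kcal/mol to +5.1 kcal/mol. For the step at hand, 3.9 kcal/mol plus 3.0 kcal/mol gives 6.9 kcal/mol; computed in the conductor-like model of acetonitrile, the barrier is 9.2 kcal/mol; the two lie 2.3 kcal/mol apart, outside the margin; the barrier in the gas phase, left as it is, lies 5.3 kcal/mol from the value computed in the conductor-like model of acetonitrile.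

How often such an estimate holds was counted on some computed cases of the class; for further cases it may hold less often.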